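What sits on the reacting atoms, as drawn in `C[Si-:8](C)[S@@H+:6]CCc1cccc(F)c1>>C[SiH:8](C)[S:6]CCc1cccc(F)c1`: two methyl groups on Si8, and on S6 a hydrogen, H6, plus a chain of two methylene groups that ends in a benzene ring carrying fluorine meta to the chain. As drawn, from left to right, this step is a shift of a hydrogen from sulfur to silicon in the Lewis adduct of a silylene with a single thiol molecule, the second half of the insertion into the S-H bond, computed in the gas phase. One molecule stands on each side. On the left, Si8 has three bonds, to the two methyl carbons and to S6, and bears a formal negative charge. S6 also has three bonds, to Si8, to H6 and to the chain's methylene carbon, and bears a formal positive charge. The left-hand molecule is neutral overall, with its two opposite formal charges on neighbouring atoms. S6 is drawn there with a defined configuration. The right-hand molecule has no formal charges. Si8 has four bonds there, to the two methyl carbons, to S6 and to the former H6. S6 has two bonds, to Si8 and to the methylene carbon, and its configuration mark is gone. On the product side, Si8-H6 is the new bond, and S6-H6 is lost. A reaction energy is the difference between the reactant and the product, each at its lowest located minimum; electronic energies in the gas phase are used throughout; one set of geometries, optimised at B3LYP-D3(BJ)/def2-SVP, serves both levels. At B3LYP-D3(BJ)/def2-SVP this step's reaction energy is -54.1 kcal/mol; at ωB97M-V/def2-TZVP it is -56.3 kcal/mol: a shift of -2.2 kcal/mol. Within the class, over 141 counted steps, the median shift is -1.7 kcal/mol and eight of ten fall between -2.5 kcal/mol and -0.9 kcal/mol; this step, one of those counted, lies inside that span. Given a further step of the class, take 1.7 kcal/mol off its reaction energy at B3LYP-D3(BJ)/def2-SVP to estimate the one at ωB97M-V/def2-TZVP, usually to within 0.8 kcal/mol, that span's farthest reach from its median; the margin tells how well the one level can stand in for the other in this class, not how accurate either is. For this step the rule yields -54.1 kcal/mol less 1.7 kcal/mol, that is -55.8 kcal/mol; at ωB97M-V/def2-TZVP the calculation gives -56.3 kcal/mol; the difference, 0.5 kcal/mol, is inside the margin; if the 1.7 kcal/mol is left out, the gap comes to 2.2 kcal/mol.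

How often such an estimate holds was counted on some computed cases of the class; for further cases it may hold less often.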